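In `CS[C:2](=[S:7])[O:5][c:3]1cccc(-c2ccc(C#N)cc2)c1>>CS[C:2]([S:7][c:3]1cccc(-c2ccc(C#N)cc2)c1)=[O:5]` the bonds to be made and broken are C3-S7, which forms, and C3-O5, which breaks. As drawn, from left to right, this step is a 1,3 shift of an aryl group from oxygen to sulfur in O-aryl thiono compounds. The reactant is built round C2, a carbon with three neighbours: a sulfur that bears a methyl group, S7, and O5. S7 is terminal in this molecule, joined to C2 by a double bond and to no other atom. O5 has two neighbours, C2 and C3, and links C2 to a benzene ring. C3 is a carbon of that ring, and each of the two ring carbons beside it carries a hydrogen. At the position meta to C3 the ring bears a second benzene ring, and this second ring has a cyano group para to the bond between the two rings. The product is an isomer of the reactant. In it O5 is terminal, and O5-C2 rises to a double bond. C2-S7 drops to a single bond. S7 now has two neighbours, C2 and C3, and it is S7 that links C2 to the ring. C2 in the product is a carbonyl carbon flanked by two sulfur atoms, one bearing the methyl group and the other bearing the ring. By reaction energy is meant the difference between the reactant and the product, each at its lowest located minimum; both levels are run on one set of geometries, from B3LYP-D3(BJ)/def2-SVP; electronic energies in the gas phase are used throughout. For this step the calculation gives a reaction energy of -13.6 kcal/mol at B3LYP-D3(BJ)/def2-SVP and of -16.1 kcal/mol at B3LYP-D3(BJ)/def2-TZVP; the shift is -2.5 kcal/mol. Among the 253 steps counted for this class, shifts run from -2.9 kcal/mol to -2.2 kcal/mol in eight cases of ten, with a median of -2.4 kcal/mol; among those counted, this step lies inside that span. With a further step of this class in hand, take 2.4 kcal/mol off the value at B3LYP-D3(BJ)/def2-SVP, and the result estimates that step's reaction energy at B3LYP-D3(BJ)/def2-TZVP, usually to within 0.5 kcal/mol, that span's farthest reach from its median; what the margin covers is the shift's spread among the counted steps, not the error of either level. For this step the rule yields -13.6 kcal/mol less 2.4 kcal/mol, that is -16.0 kcal/mol, against -16.1 kcal/mol at B3LYP-D3(BJ)/def2-TZVP; the difference, 0.1 kcal/mol, is inside the margin; the rule aside, 2.5 kcal/mol separates the value at B3LYP-D3(BJ)/def2-SVP from the value at B3LYP-D3(BJ)/def2-TZVP.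

How often such an estimate holds was counted on some computed cases of the class; for further cases it may hold less often.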